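In `C[C:1](O)([OH:6])[C:4](C)(C)[C:7]#N>>C[C:1](O)=[C:4](C)C.N#[C:7][OH:6]` the bonds to be made and broken, named by their atom labels, are these: O6-C7 forms, while C4-C7 and C1-O6 break. In this step a carbon-oxygen bond forms, a carbon-carbon bond breaks, a carbon-oxygen bond breaks and a carbon-carbon single bond becomes a double bond; the steps of its class, steps that start from one molecule, taken from two public data sets and computed anew, all share this pattern of bonds between the same elements. The class takes in which changing bonds share an atom and leaves out all else in a structure; in size the members go up to 10 non-hydrogen atoms. The reactant `C[C:1](O)([OH:6])[C:4](C)(C)[C:7]#N` is a single open-chain molecule, a geminal diol with a cyano group on the neighbouring carbon. C1 is a saturated carbon carrying a methyl group, the hydroxyl oxygen O6, a second hydroxyl group that bears no label, and C4. C4 is a quaternary carbon: its four neighbours are C1, two methyl groups and the cyano carbon C7. C7 is bound to C4 and, by a triple bond, to a nitrogen atom. O6 and C7 stand on the neighbouring carbons C1 and C4, which places them three bonds apart. At the saddle point the reacting atoms C1, C4, C7 and O6 form a ring of four atoms. The products are the enol `C[C:4](C)=[C:1](C)O` and cyanic acid `N#[C:7][OH:6]`. C1-C4 rises to a double bond; C1 now bears a methyl group and one hydroxyl group, and C4 two methyl groups. C7 now bears O6 as its hydroxyl group. Geometries from B3LYP-D3(BJ)/def2-SVP; on them electronic energies in the gas phase, barriers from the minimum at the reactant end of the path. -3.2 kcal/mol: by so much this step's barrier moves from M06-2X/def2-TZVP, 79.8 kcal/mol, to ωB97M-V/def2-TZVP, 76.6 kcal/mol. Over 343 steps of the class, computed alike, that change has a median of -2.2 kcal/mol; its middle eight tenths run from -3.1 kcal/mol to -0.5 kcal/mol: this step lies under the lower end of that span. For a next step of this class computed alike, add the class's median to its barrier at M06-2X/def2-TZVP and allow 1.7 kcal/mol either way for the barrier at ωB97M-V/def2-TZVP: in the class itself that held for eight of ten or more of the steps. Left as it stands, this step's 79.8 kcal/mol at M06-2X/def2-TZVP lies 3.2 kcal/mol from its barrier at ωB97M-V/def2-TZVP; with the median added the sum reads 77.6 kcal/mol and misses by 1.0 kcal/mol: within the allowance; that allowance is the span's longer side from the median: a step can lie beyond the end nearer the median and within the allowance. This step is itself among the 343 steps counted.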